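The isopropyl member: `CC(C)[C+]([CH:7]=[CH2:9])[CH:3]=[CH2:8]>>CC(C)C1=[CH:3][CH2:8][CH2:9][CH+:7]1`. The 3-furyl member: `c1cc([C+]([CH:7]=[CH2:9])[CH:3]=[CH2:8])co1>>c1cc(C2=[CH:3][CH2:8][CH2:9][CH+:7]2)co1`. Each of the two reactions drawn here, read from left to right, is a 4 pi electrocyclic ring closure of a pentadienyl cation.

Common to both reactions is a five-carbon chain with a formal positive charge on its central carbon, which carries no label. That carbon is bonded to two vinyl arms, one made of C7 and C9, the other of C3 and C8, each drawn with a carbon-carbon double bond. The ring closes between the arm ends: C9-C8 forms, and no bond breaks. C9-C7 drops to a single bond, and C3-C8 drops to a single bond. In each product, the ring double bond is drawn between the central carbon and C3, and the formal positive charge stands on C7.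

The third substituent on the central carbon is what differs. The isopropyl member carries an isopropyl group there, joined through its branching carbon. The 3-furyl member carries a 3-furyl group, a furan ring joined through a ring carbon that is not adjacent to the oxygen. In the drawing, the central carbon forms no new bond and loses none; C3 and C7 stand next to it, and C8 and C9 stand at the ends of the arms. Each product is a cyclopentenyl cation, a five-membered carbon ring, with the substituent in place on the former central carbon.

Two barriers that lie 1.0 kcal/mol or less apart count as too close to call; a barrier means, for both members, the height above the reactant at its lowest located minimum; the geometries come from B3LYP-D3(BJ)/def2-SVP for both levels; electronic energy and the gas phase hold for every barrier here. For the isopropyl member the barrier at B3LYP/def2-SVP is 9.6 kcal/mol, for the 3-furyl member it is 16.1 kcal/mol; between the two lies a gap of 6.5 kcal/mol, the isopropyl member being the lower. The barriers at B3LYP-D3(BJ)/def2-SVP are 9.0 kcal/mol for the isopropyl member and 16.1 kcal/mol for the 3-furyl member, a gap of 7.1 kcal/mol with the isopropyl member as the lower. The barriers move by -0.6 kcal/mol for the isopropyl member and by 0.0 kcal/mol for the 3-furyl member between B3LYP/def2-SVP and B3LYP-D3(BJ)/def2-SVP; the 3-furyl member's barrier less the isopropyl member's makes a gap of +6.5 kcal/mol before the change and of +7.1 kcal/mol after, a move of 0.6 kcal/mol. Across 44 counted pairs of 31 reactions in this class, the same change of level moves a barrier by 0.2 kcal/mol in the median and a pair's gap by 0.3 kcal/mol, sizes without sign; eight of ten gaps move by 0.7 kcal/mol or less; of the 40 pairs whose gap is called at B3LYP/def2-SVP, the order is kept at B3LYP-D3(BJ)/def2-SVP by 39, turned round by none and too close to call for 1; the count holds this pair too. If a further pair of this class is in question, the gap at B3LYP/def2-SVP carries over to B3LYP-D3(BJ)/def2-SVP as it is, within 0.7 kcal/mol in eight cases of ten; against a gap's 0.3 kcal/mol, a barrier's own median move is 0.2 kcal/mol: no more; the 0.7 kcal/mol comes from the spread of the gaps' moves and holds nothing of the error of either level. Worked on this pair: a move of 0.6 kcal/mol, within the 0.7 kcal/mol that eight of ten keep; the isopropyl member has the lower barrier at B3LYP/def2-SVP and at B3LYP-D3(BJ)/def2-SVP alike: the order holds.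

How often such an estimate holds was counted on some computed cases of the class; for further cases it may hold less often.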